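Start with the groups on and next to the reacting atoms, and keep the drawn reaction in front of you: `CC[C:8](=[O:1])/[C:4](c1cccnc1)=[C:9](/C)[O:7][SiH3:2]>>CC/[C:8]([O:1][SiH3:2])=[C:4](\c1cccnc1)[C:9](C)=[O:7]`. What sits where on the left side? C8 carries an ethyl group and a double bond to O1. Its neighbour C4 carries a pyridine ring and a double bond to C9. C9 carries a methyl group and O7, and O7 carries the silyl group with its silicon atom Si2. Now look at the right side. The silyl group stands on O1, and O7 is a carbonyl oxygen on C9.

The step drawn here, read from left to right, is a 1,5-shift of a silyl group between the two oxygens of a silyl enol ether of a 1,3-dicarbonyl compound.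

Which bonds have to change on the way from left to right? O1-Si2 forms and O7-Si2 breaks. In the drawing, C8-C4 rises to a double bond and C9-O7 rises to a double bond. O1-C8 drops to a single bond, and C4-C9 drops to a single bond.

That leaves you with open questions. How high is the barrier of this step? Does the step as a whole cost energy or give it back? And how far do these numbers differ from one level of theory to another?

Where do the structures come from? The saddle point and the minima on both sides were optimised at B3LYP-D3(BJ)/def2-SVP, and every other level you meet today is a single point on those structures. One convention comes ahead of any number: barriers are counted from the reactant at its lowest located minimum; unless something else is named they are given in electronic energy, in the gas phase, at B3LYP-D3(BJ)/def2-SVP. For this step the calculation finds a barrier of 4.8 kcal/mol in electronic energy above the reactant at its lowest located minimum at B3LYP-D3(BJ)/def2-SVP in the gas phase. Across the step you get a reaction energy in electronic energy between the separate, relaxed molecules of the two sides at B3LYP-D3(BJ)/def2-SVP in the gas phase that comes to 0.2 kcal/mol.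

Now change the basis set alone. Here you have a barrier of 4.7 kcal/mol in electronic energy above the reactant at its lowest located minimum at B3LYP-D3(BJ)/def2-TZVP//B3LYP-D3(BJ)/def2-SVP in the gas phase. For the step as a whole, the calculation arrives at a reaction energy in electronic energy between the separate, relaxed molecules of the two sides at B3LYP-D3(BJ)/def2-TZVP//B3LYP-D3(BJ)/def2-SVP in the gas phase that comes to -0.1 kcal/mol. What is the shift? In electronic energy in the gas phase, the change from B3LYP-D3(BJ)/def2-SVP to B3LYP-D3(BJ)/def2-TZVP//B3LYP-D3(BJ)/def2-SVP moves the barrier, counted from the reactant at its lowest located minimum, by 0.1 kcal/mol, which counts as about the same.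

Next, change the functional and keep the basis set. This time you read a barrier of 4.1 kcal/mol in electronic energy above the reactant at its lowest located minimum at PBE0-D3(BJ)/def2-SVP//B3LYP-D3(BJ)/def2-SVP in the gas phase. Across the step stands a reaction energy in electronic energy between the separate, relaxed molecules of the two sides at PBE0-D3(BJ)/def2-SVP//B3LYP-D3(BJ)/def2-SVP in the gas phase that comes to 0.4 kcal/mol. And the shift? In electronic energy in the gas phase, the change from B3LYP-D3(BJ)/def2-SVP to PBE0-D3(BJ)/def2-SVP//B3LYP-D3(BJ)/def2-SVP moves the barrier, counted from the reactant at its lowest located minimum, by 0.7 kcal/mol, which counts as about the same.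

The last step of the tour changes functional and basis set alike. It yields a barrier of 4.9 kcal/mol in electronic energy above the reactant at its lowest located minimum at ωB97X-D/def2-TZVP//B3LYP-D3(BJ)/def2-SVP in the gas phase. For the whole step, you find a reaction energy in electronic energy between the separate, relaxed molecules of the two sides at ωB97X-D/def2-TZVP//B3LYP-D3(BJ)/def2-SVP in the gas phase that comes to -0.1 kcal/mol. What remains is this level's shift. In electronic energy in the gas phase, the change from B3LYP-D3(BJ)/def2-SVP to ωB97X-D/def2-TZVP//B3LYP-D3(BJ)/def2-SVP moves the barrier, counted from the reactant at its lowest located minimum, by 0.1 kcal/mol, which counts as about the same.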